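What would a forecaster think first on seeing `O([C@H]1O[C@H](CN)[C@H]([C@@H]([C@H]1N)O)O)[C@H]1CC[N:9](CCC[CH2:3][Br:8])[C@H](CO)C[C@@H]1N>>[C@H]1(O[C@@H]2[C@H](N)[C@H]([C@H](O)[C@H](O2)CN)O)CC[N+:9]2([C@H](CO)C[C@@H]1N)[CH2:3]CCC2.[Br-:8]`? As drawn, the step is a displacement of bromide by an amine of the same chain, which closes a ring. The forecaster reasoned that a neutral molecule would separate into opposite charges in the gas phase. It reasoned that this separation should cost a good deal of energy.

What can be read from the drawing alone? In the reactant, N9 is a ring nitrogen with three carbon neighbours, and C3 is the chain carbon that bears Br8. N9-C3 forms and C3-Br8 breaks. The drawn product holds a new five-membered ring around a positively charged nitrogen, and bromide stands apart as an ion.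

What might offset the cost of separating charge? The forecaster argued that a polarisable and fairly basic nitrogen should lower the barrier. It judged that the tether should reach the back of C3 with only moderate cost. It also expected the hydroxymethyl group beside N9 to stabilise the departing bromide. The forecaster concluded that the barrier should stay below that of an unassisted neutral amine.

And the geometry of the saddle point? The forecaster reasoned that the carbon-bromine bond would have to stretch well beyond its normal length before the attraction within the developing ion pair could compensate. It pictured a late, ion-pair-like saddle point with the forming N9-C3 bond fairly advanced.

Two things now have to be known: the height of the barrier and the lengths of the two changing bonds. The measure is gas-phase electronic energy, from the minimum at the start of the path. Geometries and energies rest on a neural network potential, OrbMol v2.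

How large is the barrier, then? The computation finds a barrier of 25.1 kcal/mol. The blind guess of 22.0 kcal/mol for the barrier lies 3.1 kcal/mol under the calculated value. And what is the balance between the two sides of the step? For that, the calculation yields a reaction energy of -2.2 kcal/mol from the first minimum to the last, with the products still together as an ion pair. A single initial conformer lies behind the barrier.

Now the bonds themselves, and what measure can describe them. The bond orders are Wiberg values, taken from GFN2-xTB. The transition state carries a bond order of 0.55 for C3-Br8 at the transition state and a bond order of 0.33 for N9-C3.

Do the distances give the same bonds a scale? The reactant has C3-Br8 measuring 1.95 Å at the reactant end. The optimised saddle point shows C3-Br8 measuring 2.50 Å in the transition structure. The guess of 2.55 Å for C3-Br8 is 0.05 Å longer than the calculated value.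

What remains is the new bond. The product has N9-C3 measuring 1.51 Å at the product end. The saddle point has N9-C3 at 2.04 Å at the transition state. The forecast of 2.05 Å for N9-C3 is 0.01 Å longer than the calculated value. The potential was fitted to ωB97M-V/def2-TZVPD.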